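A forecaster's first thought here would go to the chain of three nitrogens and to the triple bond that it would meet. Here is the step as drawn: `CC(=O)[N-:3]/[N+:5](C)=[N:6]/C(F)F.FC(F)(F)[C:2]#[CH:4]>>CC(=O)[N:3]1[N:5](C)[N:6](C(F)F)[CH:4]=[C:2]1C(F)(F)F`. As drawn, from left to right, this step is a 1,3-dipolar cycloaddition of an azimine to an alkyne. Partner A is `CC(=O)[N-:3]/[N+:5](C)=[N:6]/C(F)F`, which bears N3, N5 and N6, and partner B is `[CH:4]#[C:2]C(F)(F)F`, which bears C2 and C4.

Read the drawing with me. The acetyl group stands on N3, which carries the formal negative charge. N5 in the middle carries the methyl group and the positive charge, and N6 carries the difluoromethyl group. The trifluoromethyl group stands on C2, and C4 carries the hydrogen. Two bonds form, N6-C4 and N3-C2, and the product holds a five-membered ring.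

How long should those two bonds be at the transition state? The forecaster reasoned that the acetyl and trifluoromethyl groups would sit on the same side of the forming ring and resist close approach. It expected N3-C2 to stay the longer of the two for that reason. It reasoned that N6-C4 should be the shorter bond at the open terminal carbon.

And how high should the barrier be? The forecaster reasoned that this kind of dipole should have a small energy gap to the alkyne. It expected the trifluoromethyl group to pull density from the alkyne and lower the barrier further. It also expected the acetyl group on N3 to cost some of that reactivity.

Where on the path should the transition state lie? The forecaster pictured both bonds still long and the alkyne still close to straight, so the transition state should lie early.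

Now you can open the calculation. What kind of path is it? The path runs in one stage.

How long are the forming bonds at the saddle point? The optimised structure has an N6-C4 distance of 2.04 Å at the transition state. The forecast of 2.20 Å for N6-C4 came out 0.16 Å too long. The other forming bond stands at an N3-C2 distance of 2.32 Å. The forecast of 2.32 Å for N3-C2 came out exactly right, which counts as a hit. For scale, the product end of the path has an N6-C4 distance of 1.41 Å at the product end of the path and an N3-C2 distance of 1.42 Å.

What do the electrons say about the same point? The charges are IAO charges and the bond orders are of Wiberg's kind, in the IAO basis, at B3LYP-D3(BJ)/def2-SVP. The new bonds show an N6-C4 bond order of 0.37 at the transition state and an N3-C2 bond order of 0.25. The bonds of the old framework show an N6-N5 bond order of 1.31, an N3-N5 bond order of 1.34 and a C4-C2 bond order of 2.47. How far have the new bonds come? N6-C4 has made 34% of its change in bond order, and N3-C2 has made 24% of its change in bond order. The two forming bonds have made 29% of their change in bond order on average. The blind forecast that the transition state would be early holds: the transition state is early.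

Look next at the two end nitrogens of the chain. On N3 the path runs from a charge of -0.28 e on N3 at the reactant end of the path to a charge of -0.22 e on N3 at the transition state. On N6 it runs from a charge of -0.29 e on N6 at the reactant end of the path to a charge of -0.21 e on N6 at the transition state.

That leaves the energies. Unless something else is named, an energy here is an electronic energy at ωB97M-V/def2-TZVP on geometries from B3LYP-D3(BJ)/def2-SVP in the gas phase, and a barrier is counted from the complex of the two partners. Which pair of frontier orbitals stands closer? The gap from the HOMO of partner A to the LUMO of partner B at B3LYP-D3(BJ)/def2-SVP, 6.8 eV, is larger than the gap from the HOMO of partner B to the LUMO of partner A at B3LYP-D3(BJ)/def2-SVP, 6.0 eV.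

What does it cost to bend the partners into their shapes at the saddle point? The electronic distortion energy of partner A at B3LYP-D3(BJ)/def2-SVP in the gas phase, 6.1 kcal/mol, is smaller than that of partner B, 12.7 kcal/mol. Against that stands an electronic interaction energy of -14.0 kcal/mol between the two distorted partners at the transition state at B3LYP-D3(BJ)/def2-SVP in the gas phase. The 6.1 kcal/mol of electronic energy to distort partner A, the 12.7 kcal/mol of electronic energy to distort partner B and the electronic interaction energy of -14.0 kcal/mol between them add up to the barrier of 4.8 kcal/mol in electronic energy above the separated molecules at B3LYP-D3(BJ)/def2-SVP in the gas phase.

Over the whole step, the calculation arrives at a reaction energy in electronic energy between the minima at the two ends of the path at ωB97M-V/def2-TZVP//B3LYP-D3(BJ)/def2-SVP in the gas phase that comes to -61.2 kcal/mol.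

So how high is the climb from the complex? The answer is a 17.6 kcal/mol barrier in electronic energy above the complex of the two partners at ωB97M-V/def2-TZVP//B3LYP-D3(BJ)/def2-SVP in the gas phase. The blind forecast of 14.0 kcal/mol for the barrier in electronic energy above the complex of the two partners at ωB97M-V/def2-TZVP//B3LYP-D3(BJ)/def2-SVP in the gas phase came out 3.6 kcal/mol too low.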